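Student: When someone quotes "the barrier" for the ring closure of `C[C:6](=[O:7])[CH:10]=[C:2]=[O:4]` with `FC(F)(F)/[N:8]=[CH:5]/c1ccccc1`, which number do they mean?

Tutor: Start with the drawn structures. In the first molecule the ketene carbon C2 carries O4 and is joined through C10 to the acetyl carbon C6, which bears a methyl group and O7. In the second, N8 carries a trifluoromethyl group and C5 a phenyl ring. C2-N8 forms and O7-C5 forms, so a six-membered ring closes, giving `CC1=CC(=O)N(C(F)(F)F)[C@H](c2ccccc2)O1`.

A forecaster who saw only the structures reasoned that the ketene carbon should be strongly electrophilic. It reasoned that the trifluoromethyl group would make the nitrogen a poorer nucleophile, which should push the barrier up. The forecaster thought that the phenyl ring would spread positive charge growing at its carbon and so keep the barrier from going further up. For the reaction energy the forecaster argued that two new sigma bonds would replace two pi bonds and that the cumulene would become an ordinary amide carbonyl in an unstrained ring. It expected lost imine conjugation and a weakened amide to trim the release.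

Now a convention is needed: the level is ωB97M-V/def2-TZVP//B3LYP-D3(BJ)/def2-SVP in the gas phase and the energies are given in electronic energy, unless something else is named; a barrier is counted from the separated molecules. For this saddle point the calculation finds a 6.5 kcal/mol barrier in electronic energy above the separated molecules at ωB97M-V/def2-TZVP//B3LYP-D3(BJ)/def2-SVP in the gas phase. On that height, the blind forecast of 15.0 kcal/mol for the barrier in electronic energy above the separated molecules at ωB97M-V/def2-TZVP//B3LYP-D3(BJ)/def2-SVP in the gas phase was 8.5 kcal/mol too high. The product side comes out with a reaction energy of -29.2 kcal/mol in electronic energy between the separate, relaxed molecules of the two sides at ωB97M-V/def2-TZVP//B3LYP-D3(BJ)/def2-SVP in the gas phase. The blind forecast of -32.0 kcal/mol for the reaction energy in electronic energy between the separate, relaxed molecules of the two sides at ωB97M-V/def2-TZVP//B3LYP-D3(BJ)/def2-SVP in the gas phase was 2.8 kcal/mol too low.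

Next, change the kind of energy step by step. Going from electronic energy to electronic energy with zero-point energy at B3LYP-D3(BJ)/def2-SVP in the gas phase raises the barrier, counted from the separated molecules, by 1.3 kcal/mol. Going from electronic energy to enthalpy at B3LYP-D3(BJ)/def2-SVP in the gas phase moves the barrier, counted from the separated molecules, by 0.9 kcal/mol, which counts as about the same. With the harmonic entropy included, the same saddle point has a 20.8 kcal/mol barrier in free energy (harmonic, 1 atm) above the separated molecules at ωB97M-V/def2-TZVP//B3LYP-D3(BJ)/def2-SVP in the gas phase. The treatment of low modes after Grimme places each vibration's entropy between that of a harmonic oscillator and that of a free rotor, closer to the rotor the softer the vibration, while zero-point energy and enthalpy stay harmonic. Applying it yields a 22.0 kcal/mol barrier in free energy (low modes after Grimme, 1 atm) above the separated molecules at ωB97M-V/def2-TZVP//B3LYP-D3(BJ)/def2-SVP in the gas phase. Changing the standard state as well leaves a 20.1 kcal/mol barrier in free energy (low modes after Grimme, 1 M) above the separated molecules at ωB97M-V/def2-TZVP//B3LYP-D3(BJ)/def2-SVP in the gas phase.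

Finally, the starting point of the count. The two partners can first form a complex, and from there the computed climb is a 14.1 kcal/mol barrier in electronic energy above the complex of the two partners at ωB97M-V/def2-TZVP//B3LYP-D3(BJ)/def2-SVP in the gas phase. The free energy from this zero is a 16.0 kcal/mol barrier in free energy (low modes after Grimme, 1 M) above the complex of the two partners at ωB97M-V/def2-TZVP//B3LYP-D3(BJ)/def2-SVP in the gas phase. At the level of the geometry, counted from the complex of the two partners the barrier in electronic energy at B3LYP-D3(BJ)/def2-SVP in the gas phase is 10.6 kcal/mol higher than counted from the separated molecules. The depth of the complex is no sharp number here: in a double-zeta basis close partners borrow each other's basis functions, and that lowers both the complex and the transition state by a few kcal/mol against the separated molecules.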